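What has to happen to the bonds in `[NH:6]=[CH2:8].N[CH2:1][CH2:2][OH:7]>>[O:7]=[CH2:2].N[CH2:1][CH2:8][NH2:6]`, and what barrier comes with that step?

The bonds to be made are C1-C8 and H7-N6, and the bonds to be broken are C2-C1 and O7-H7. In this step a carbon-carbon bond forms, a hydrogen-nitrogen bond forms, a carbon-carbon bond breaks, a hydrogen-oxygen bond breaks, a carbon-oxygen single bond becomes a double bond and a carbon-nitrogen double bond becomes a single bond; the steps of its class, steps that start from two molecules, taken from a public data set and computed anew, all share this pattern of bonds between the same elements. The class takes in which changing bonds share an atom and leaves out all else in a structure; in size the members go up to 10 non-hydrogen atoms.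

One partner is methanimine, `[CH2:8]=[NH:6]`: C8 is a methylene carbon with two hydrogens, joined by a double bond to N6, and N6 bears a single hydrogen. The other partner is ethanolamine, `N[CH2:1][CH2:2][OH:7]`, a chain of two carbons. C1 bears the amino group and two hydrogens; C2 bears two hydrogens and the hydroxyl group, whose oxygen is O7 and whose hydrogen is H7. C2-C1 is the one link between the two carbons of the chain, and its loss parts C2 and O7 from C1. In the calculation, the reacting atoms at the saddle point form a ring of six atoms: C1, C2, O7, H7, N6 and C8. New in the products are C1-C8 and H7-N6. One product is formaldehyde, `[CH2:2]=[O:7]`, in which C2 now bears two hydrogens and a double bond to O7. The other is ethylenediamine, `N[CH2:1][CH2:8][NH2:6]`, in which C1 now bears C8 as well as its amino group, and N6 is a second amino group holding the former H7.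

Measured from the separated molecules, the two barriers share one level, B3LYP-D3(BJ)/def2-SVP, which also gave geometries and harmonic frequencies; each gas counts as ideal, 1 atm, 298.15 K; in this class two molecules meet at the saddle point. Zero-point energy, thermal enthalpy and entropy all change on the way up; the first two changes, and minus the temperature times the third, make the electronic barrier a free energy of activation. +9.7 kcal/mol: that is the correction of this step, whose barrier is 56.1 kcal/mol in electronic energy and 65.8 kcal/mol in free energy. +11.7 kcal/mol is the entropy term by itself: where two molecules moved and turned freely, one unit does so at the saddle point, and the rest has become vibration. 129 steps counted for the class: a median correction of +11.1 kcal/mol, four in five between +9.9 kcal/mol and +12.4 kcal/mol; this step's correction lies under that range. With only the electronic barrier of a further step in hand: add 11.1 kcal/mol, keep 1.3 kcal/mol as margin; at least four of five counted steps lay inside. Here: 67.2 kcal/mol by the sum, 65.8 kcal/mol by the calculation: 1.4 kcal/mol apart, outside the margin. B3LYP-D3(BJ)/def2-SVP puts this step's electronic barrier too low: on the same geometries ωB97M-V/def2-TZVP gives 66.8 kcal/mol.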